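`CC(C)(C)OC(=O)C[S:4][O:1][CH2:6][C:3]#[CH:8]`

The sulfur S4 carries a methylene group that leads to a tert-butyl ester, and its other neighbour is O1. O1 is joined to C6, a methylene carbon, and C6 is joined to C3, which is triple-bonded to the terminal carbon C8. The step as drawn is `CC(C)(C)OC(=O)C[S:4][O:1][CH2:6][C:3]#[CH:8]>>CC(C)(C)OC(=O)C[S@@:4]([CH:8]=[C:3]=[CH2:6])=[O:1]`. As drawn, from left to right, this step is a [2,3]-sigmatropic rearrangement of a propargylic sulfenate to an allenyl sulfoxide.

The drawing marks two bonds: C8-S4 forms and C6-O1 breaks. On the right-hand side O1-S4 rises to a double bond and C3-C6 rises to a double bond, while C8-C3, drawn triple on the left, stands as a double bond in the allene chain. The atoms S4, O1, C6, C3 and C8 are the ones that take part.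

From the structures one would expect a single cyclic transition state over these five atoms and a one-stage path with no intermediate. The forecaster reasoned that the weak sulfur-oxygen single bond should give way to a strongly polarized sulfinyl group, and it expected a strongly downhill step. It reasoned that a step of this kind should run readily without heating. It expected the ester-bearing methylene to push the barrier up a little. The forecaster judged that so exothermic a step should have an early transition state. It expected the soft sulfur lone pair to engage C8 at long range, so the new C8-S4 contact should lead. The loosening of C6-O1 should lag and complete within the same stage.

A convention comes in here: energies are given in electronic energy at B3LYP-D3(BJ)/def2-SVP in the gas phase, unless something else is named, and a barrier is counted from the minimum at the reactant end of the path. For the bonds, the bond orders are of Wiberg's kind, in the IAO basis and the charges are IAO charges.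

Does the path run in one stage or in two? The blind forecast that the path would run in one stage holds: along the path the bonds change in one stage.

Where does the transition state lie? The transition state comes at 43% of the stretch of the path in which the bonds change. As to position, the blind forecast that the transition state would be early does not hold: judged by how far the bond changes have come at the transition state, 51% on average (under 40% early, over 60% late), the transition state is central; the per cent of the stretch says where it lies on the way, which is another measure.

The atoms to watch there are C8, S4, C6 and O1. At 43% of the stretch of the path in which the bonds change the electronic energy at B3LYP-D3(BJ)/def2-SVP in the gas phase is 22.3 kcal/mol above the minimum at the reactant end of the path, with C8-S4 at 2.30 Å (bond order 0.41), C6-O1 at 1.92 Å (0.45).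

For the height of the pass, the calculation gives a 23.7 kcal/mol barrier in electronic energy above the minimum at the reactant end of the path at ωB97M-V/def2-TZVP//B3LYP-D3(BJ)/def2-SVP in the gas phase. The path itself carries a 22.3 kcal/mol barrier in electronic energy above the minimum at the reactant end of the path at B3LYP-D3(BJ)/def2-SVP in the gas phase. The blind forecast of 16.0 kcal/mol for the barrier in electronic energy above the minimum at the reactant end of the path at B3LYP-D3(BJ)/def2-SVP in the gas phase came out 6.3 kcal/mol too low.

Do the bond that forms and the bond that breaks change together or one after the other? C6-O1 and C8-S4 are about equally far along at the transition state. Across the path, C8-S4 is half changed at 44% of the stretch of the path in which the bonds change, and C6-O1 is half changed at 42% of that stretch. On sequence, the blind forecast that C8-S4 would change before C6-O1 along the path stays open: the calculation does not settle it.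

C8, S4, C6 and O1 are worth a second look. At 98% of the stretch of the path in which the bonds change the electronic energy at B3LYP-D3(BJ)/def2-SVP in the gas phase is 10.6 kcal/mol above the minimum at the reactant end of the path, with C8-S4 at 1.88 Å (bond order 0.77), C6-O1 at 2.81 Å (0.04).

At 98% of that stretch the path is not yet at its end: the energy there lies 6.5 kcal/mol above the minimum at the product end of the path. The calculation reports a reaction energy in electronic energy between the minima at the two ends of the path at B3LYP-D3(BJ)/def2-SVP in the gas phase that comes to 4.1 kcal/mol. Oxidised sulfur needs a larger basis than def2-SVP. With the geometries unchanged, a better level, ωB97M-V/def2-TZVP, gives this step a reaction energy of -3.2 kcal/mol. In electronic energy the step is therefore downhill, not uphill.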